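`c1(OCc2[c:9]c(OC[CH:5]=[CH2:6])c(CN3CCCC3)cc2)cc2C(O[C@H](c2cc1)CCCC)=O`

Bonds to track are C5-C9 and C6-C5, in this step: `c1(OCc2[c:9]c(OC[CH:5]=[CH2:6])c(CN3CCCC3)cc2)cc2C(O[C@H](c2cc1)CCCC)=O>>O1C(c2cc(ccc2[C@@H]1CCCC)OCc1ccc(c2[c:9]1[C@@H:5](CO2)[CH2:6])CN1CCCC1)=O`. As drawn, the step is a five-membered ring closure by an aryl radical onto an allyl group. C5-C9 is the one new bond, and no bond breaks as drawn. C6-C5 is a double bond on the left and becomes a single bond on the right.

Note to self on the atoms. C9 is the ring carbon with the open valence, and it carries no hydrogen. One ring neighbour of C9 bears the oxygen of the allyl group; the other bears the methylene whose oxygen links to the lactone half. C5 is the inner alkene carbon, joined to the methylene next to that allyl oxygen. C6 is the terminal carbon, and it holds the open valence in the product. The pyrrolidine group hangs on its own methylene, on the ring carbon next to the one with the allyl oxygen. The butyl group sits on the lactone ring.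

Questions for the transition state: how far apart are C5 and C9, and how long is C6-C5 there? The optimised structure shows C5-C9 of length 2.33 Å in the transition state and C6-C5 measuring 1.34 Å in the transition state. For reference, the computation gives C6-C5 at 1.32 Å at the start of the path, then C6-C5 measuring 1.49 Å at the path's product end and C5-C9 measuring 1.53 Å at the end of the path.

Now the energies: what is the barrier, and where does the step finish? For these numbers, the scale is gas-phase free energy (298 K, 1 atm, low modes treated after Grimme), from the starting minimum. OrbMol v2 (a neural network potential) provided the energies and geometries. The computation returns a barrier of 3.5 kcal/mol. The step finishes with a reaction energy of -32.9 kcal/mol from the first minimum to the last. A single starting conformer underlies the barrier. The potential was trained to match ωB97M-V/def2-TZVPD.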